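Start with the groups on the reacting atoms, as the drawing has them: `[CH:9]#[CH:7].C[B:1](Cl)[Cl:3]>>C[B:1](Cl)/[CH:9]=[CH:7]\[Cl:3]`. The step drawn here, read from left to right, is a haloboration of an alkyne, boron and the halogen adding to one side over four centres. The alkyne is `[CH:9]#[CH:7]`, plain ethyne: C9 and C7 each carry one hydrogen and no other group, and a triple bond joins the two carbons. The boron partner is `C[B:1](Cl)[Cl:3]`, methylboron dichloride: B1 holds a methyl group and two chlorines, which gives it three neighbours. Cl3 is one of those two chlorines. B1 bonds to C9, and C9-B1 is a new bond. Cl3 passes from B1 to C7: B1-Cl3 breaks and C7-Cl3 forms. C9-C7 is drawn as a double bond in the product `C[B:1](Cl)/[CH:9]=[CH:7]\[Cl:3]`. There C9 carries boron and one hydrogen, and C7 carries chlorine and one hydrogen. The level is B3LYP-D3(BJ)/def2-SVP throughout, and the kind of energy is electronic; every structure stays as optimised in the gas phase; a solvent model changes the energy alone; a barrier is counted from the separated molecules. This step's barrier stands at 16.7 kcal/mol in the gas phase and at 15.4 kcal/mol in a conductor-like polarizable continuum model of toluene; that makes a shift of -1.3 kcal/mol. With 87 steps of this class counted, the median of the shifts is -1.9 kcal/mol, and -3.0 kcal/mol to -0.9 kcal/mol is the span of eight in ten; this step is one of the counted; it lies within that span. With a further step of the class in view, to get the barrier in the conductor-like model of toluene, take 1.9 kcal/mol off the one in the gas phase; the margin on that is 1.1 kcal/mol, the span's greatest distance from the median; what the margin covers is the shift's spread among the counted steps, not a model's error; with 1.1 kcal/mol of margin on 1.9 kcal/mol, eight cases of ten share the sign of the shift, while its size runs from -3.0 kcal/mol to -0.9 kcal/mol: which way is settled, how far is not. This step's barrier by the rule is 16.7 kcal/mol less 1.9 kcal/mol, which is 14.8 kcal/mol; the barrier computed in the conductor-like model of toluene is 15.4 kcal/mol, and that leaves 0.6 kcal/mol, inside the margin; without the 1.9 kcal/mol of the rule the gap is 1.3 kcal/mol.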